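Look at what the drawing hands you, with nothing moved yet: `COc1ccc([SiH2:6][CH2:3]/[CH:7]=[CH:9]/C)cc1>>COc1ccc([SiH2:6][C@H:9](C)[CH:7]=[CH2:3])cc1`. What sits on the reacting atoms? Si6 carries two hydrogens and a phenyl ring, and that ring has a methoxy group para to silicon. C3, the carbon bound to Si6 on the left, is a methylene group with two hydrogens. Its neighbour C7 bears one hydrogen. C9 bears one hydrogen and a methyl group, and on the left it is joined to C7 by a double bond, drawn E.

The step drawn here, read from left to right, is a 1,3-silyl shift of an allylsilane.

So what has to change, if you go through it atom by atom? Compare the two sides and you find the same atoms in a new order. On the left silicon is bound to a methylene carbon; on the right it is bound to the carbon that bears the methyl group. The Si6-C9 bond forms. The Si6-C3 bond breaks. That makes one bond formed and one broken, and both of them are at silicon.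

What happens to the three carbons between those two ends? C3-C7 rises to a double bond. C7-C9 drops to a single bond. The right-hand structure therefore ends in a vinyl group, with C3 as its methylene end and C7 carrying its one hydrogen.

And what does C9 look like now? It carries four different groups: silicon, the methyl group, a hydrogen and C7. The product is drawn with one defined configuration at that carbon. On the left, C9 was a doubly bound carbon with three neighbours.

What stays untouched? The phenyl ring, its methoxy group and the two hydrogens on silicon stand the same on both sides, and so does the methyl group on C9. Silicon keeps its bond to the ring throughout. The whole change is confined to silicon and the three carbons C3, C7 and C9. Now follow the path from its saddle point down to both ends, and ask how far the two bonds at silicon have come at the top.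

A bond's progress is the share made of its change in Wiberg bond order from end to end of the path; the energies, electronic, in the gas phase, at B3LYP-D3(BJ)/def2-SVP, count from the minimum at the reactant end of the path. 47.9 kcal/mol is the barrier, +3.2 kcal/mol the reaction energy. The saddle point has Si6-C9 at 2.31 Å (bond order 0.28) and Si6-C3 at 2.34 Å (bond order 0.26). There the two forming and breaking bonds have come 51% of their way on the mean; in its class, 45 steps computed alike, the median is 52% and eight of ten lie between 50% and 54%: this step lies at the lower edge of that span, within a point of its end. These steps split at their median reaction energy, +4.2 kcal/mol: the less uphill half has its saddle points at a median of 51%, the other half at 53%: in this class the bonds have come less far at the saddle points of the less uphill steps; this step is of the less uphill half. Its class beside two others computed alike, in the order of their median reaction energies; each gives that median and the median of how far the bonds have come at the saddle points: a hydride shift from boron to carbon in the Lewis adduct of a borane and a carbonyl compound, 85 steps: -37.5 kcal/mol, 10%; a 1,3-dipolar cycloaddition of an azimine to an alkene, 183 steps: -29.1 kcal/mol, 39%; this step's class, 45 steps: +4.2 kcal/mol, 52%. Of every 100 steps of this step's class 0 have the bond in Si6-C9's place further along at the saddle point, 100 the one in Si6-C3's place, and in 0 the two are level or no call can be made; in this step Si6-C3 is the further along. A next step of this step's class has 2 points to allow for around the class's median: eight of ten or more of its steps keep within that; less far the less uphill that next step is.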